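The forecaster pictured a ring-shaped double hydrogen transfer as soon as it saw the two molecules. Reading the drawn structures for myself: the reactants are `[OH:9][CH3:6]` and `C=[CH:7][OH:5]`, and the products are `[O:9]=[CH2:6]`, `[OH2:5]` and `C=[CH2:7]`. Two new bonds appear: H6-C7 forms, H9-O5 forms. Three are given up: C6-H6 breaks, O9-H9 breaks, C7-O5 breaks. C6-O9 rises to a double bond. The reacting atoms close a ring of six atoms at the transition state.

Now the reasoning behind the four guesses. The forecaster reasoned that a cyclic transfer of this kind avoids charge separation, but that three strong bonds must give at once. It thought that the carbon-oxygen bond of the enol would be a poor leaving bond, because the oxygen lone pair was assumed to be conjugated with the double bond. The forecaster judged the hydride-like shift from a saturated carbon to an unsaturated carbon to be demanding in itself. With no stabilising substituents in sight, the barrier was expected to be high. On geometry, the forecaster argued that proton motion between two oxygens should be easy, and that O5 should turn basic as its bond to carbon loosens. The contact of H9 with O5 was therefore expected to be fairly short. The forecaster thought that the hydride transfer would be the hardest component, so the stretch of the carbon-hydrogen bond in methanol was expected to be substantial but incomplete. The forecaster reasoned that an advanced proton shift, a partly developed hydride shift and a near-neutral energy balance should average out to a central transition state.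

Next, what the calculation gives for the saddle point geometry: H6-C7 at 1.25 Å and H9-O5 at 1.26 Å and C6-H6 at 1.46 Å and O9-H9 at 1.16 Å and C7-O5 at 1.83 Å at the transition state. A note to self on definitions: bond orders are Wiberg bond orders in the IAO basis and charges are IAO charges, at B3LYP-D3(BJ)/def2-SVP on the data set's geometries. For the hydrogen that goes from carbon to carbon, C6-H6 stands at 64% of its change in bond order at the transition state, and H6-C7 stands at 61% of its change in bond order. For the hydrogen that goes from oxygen to oxygen, O9-H9 stands at 46% of its change in bond order, and H9-O5 stands at 46% of its change in bond order. For the enol carbon-oxygen bond, C7-O5 stands at 52% of its change in bond order. Comparing the two bonds that methanol gives up: at the transition state, C6-H6 is further along than O9-H9. Comparing the two new bonds: H6-C7 is further along than H9-O5 at the transition state. So the forecaster's expectation that the proton shift would be more advanced than the hydride shift does not hold. Over the whole ring, the several forming and breaking bonds have made 54% of their change in bond order on average at the transition state. The carbonyl in the making shows a C6-O9 bond order of 1.34. The charges on the shifting hydrogens come out as 0.10 e on H6 and 0.33 e on H9.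

Now the energies, and the convention for them: the level is B3LYP-D3/TZVP in the gas phase and the energies are given in electronic energy, unless something else is named; a barrier is counted from the separate reactants, each as the data set optimised it on its own. The RGD1 data set reports no path followed from this saddle point at a DFT level; it assigned the saddle point to this reaction with a trained classifier; the energies, at B3LYP-D3/TZVP, are the set's own, and the bond orders and charges are ours, at B3LYP-D3(BJ)/def2-SVP on the set's geometries. For the forward direction the calculation gives a barrier in electronic energy at B3LYP-D3/TZVP in the gas phase (above the separate reactants, each as the data set optimised it on its own) that comes to 72.9 kcal/mol. Between the two sides it gives a reaction energy of 8.9 kcal/mol in electronic energy at B3LYP-D3/TZVP in the gas phase (between the molecules of the two sides, each as the data set optimised it on its own). At this level, the calculation puts the reaction further uphill than the near-neutral balance that was forecast. For the way back it gives a reverse barrier in electronic energy at B3LYP-D3/TZVP in the gas phase (above the separate products, each as the data set optimised it on its own) that comes to 64.0 kcal/mol.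

The verdicts, item by item. On the barrier: the blind forecast of 52.0 kcal/mol for the barrier in electronic energy at B3LYP-D3/TZVP in the gas phase (above the separate reactants, each as the data set optimised it on its own) came out 20.9 kcal/mol too low. On the oxygen-hydrogen contact: the blind forecast of 1.15 Å for H9-O5 at the transition state came out 0.11 Å too short, which counts as a hit. On the carbon-hydrogen stretch: the forecast of 1.40 Å for C6-H6 came out 0.06 Å too short, which counts as a hit. On the position of the saddle point: the blind forecast that the transition state would be central holds: the transition state is central.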